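`CO[C:5]1=[CH:10][C@H:7]2[CH:2]=[C:1](C(F)(F)F)[C@@H:6]1[C:3](=O)[O:11]2>>O=[C:3]=[O:11].CO[c:5]1[cH:6][c:1](C(F)(F)F)[cH:2][cH:7][cH:10]1`

`CO[C:5]1=[CH:10][C@@H:7]2[CH:2]=[C:1](c3ccccc3)[C@H:6]1[C:3](=O)[O:11]2>>O=[C:3]=[O:11].CO[c:5]1[cH:6][c:1](-c2ccccc2)[cH:2][cH:7][cH:10]1`

Read from left to right, both reactions drawn here are of one class: each is a retro-Diels-Alder loss of carbon dioxide from the bicyclic adduct of a 2-pyrone and an alkyne.

The one change between the two structures is the group on C1: the trifluoromethyl member carries a trifluoromethyl group there, the phenyl member a phenyl ring. Each molecule is a bridged bicycle with C6 and C7 as its bridgehead carbons, and three bridges join them. C5 and C10 make up one bridge, a carbon-carbon double bond with a methoxy group on C5. C1 and C2 make up another, also a double bond, and this one holds the varied group. C3 and O11 make up the remaining bridge, a lactone link: C3 is a carbonyl carbon bound to C6, and O11 is the ring oxygen bound to C7.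

The bond changes are the same in both members. Two bonds break, C6-C3 and C7-O11, and none forms. O11-C3 rises to a double bond, and C3 and O11 leave as carbon dioxide. C5, C6, C1, C2, C7 and C10 stay joined in their ring, drawn in the product as a benzene ring. C1 is in neither broken bond. It is bonded to C6, one end of C6-C3, so the varied group stands next to a reacting atom. Besides carbon dioxide, each member gives a methoxybenzene in which C6 lies between C5, with the methoxy group, and C1, with the varied group.

The level and the medium stay the same throughout: B3LYP-D3(BJ)/def2-SVP, in the gas phase; at 1.0 kcal/mol or less a gap counts as too close to call; both kinds of energy are computed on one set of geometries, optimised at B3LYP-D3(BJ)/def2-SVP, with the harmonic frequencies from there; the two barriers have the same kind of zero: the reactant at its lowest located minimum; a free energy here means 298.15 K and an ideal gas at 1 atm for every molecule.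

The trifluoromethyl member's barrier stands at 14.8 kcal/mol and the phenyl member's at 11.5 kcal/mol in electronic energy; the phenyl member's is the lower by 3.3 kcal/mol.

In free energy, the trifluoromethyl member has a barrier of 12.8 kcal/mol and the phenyl member one of 10.0 kcal/mol, a gap of 2.8 kcal/mol with the phenyl member as the lower.

With the change of the kind of energy the trifluoromethyl member's barrier moves by -2.0 kcal/mol and the phenyl member's by -1.5 kcal/mol; the phenyl member's barrier less the trifluoromethyl member's makes a gap of -3.3 kcal/mol before the change and of -2.8 kcal/mol after, a move of 0.5 kcal/mol.

Among 329 counted pairs that 247 reactions of the class form, barriers move by 1.9 kcal/mol in the median, gaps by 0.2 kcal/mol, each taken without its sign; in eight of ten pairs the gap moves by 0.4 kcal/mol at most; of the 129 pairs with a called gap in electronic energy the order is the same in free energy for 103, the other way round for none and too close to call for 26; this pair is among those counted.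

If a further pair of this class is in question, the gap in electronic energy carries over to free energy as it is, within 0.4 kcal/mol in eight cases of ten; a single barrier is another matter: its median move, 1.9 kcal/mol, is at least twice the gap's, 0.2 kcal/mol; how true the harmonic treatment is lies outside these numbers.

This pair's own move of the gap, 0.5 kcal/mol, lies beyond the 0.4 kcal/mol that covers eight cases of ten; the pair's order holds: the phenyl member has the lower barrier in electronic energy and in free energy.

How often such an estimate holds was counted on some computed cases of the class; for further cases it may hold less often.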